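`CC[C:8](=[C:3]=[O:10])[C:6](C)=[O:5].C[CH:2]=[O:4]>>CC[C:8]1=[C:6](C)[O:5][C@@H:2](C)[O:4][C:3]1=[O:10]`

`C[C:6](=[O:5])[C:8](c1ccco1)=[C:3]=[O:10].C[CH:2]=[O:4]>>C[C:6]1=[C:8](c2ccco2)[C:3](=[O:10])[O:4][C@H:2](C)[O:5]1`

Taken from left to right as drawn, the one reaction is a [4+2] cycloaddition of an alpha-oxoketene with a carbonyl compound to a 1,3-dioxin-4-one and so is the other.

The single change between the two drawings is the group on C8: an ethyl group in the ethyl member, a 2-furyl group in the 2-furyl member. On the left-hand side of each reaction stand two molecules. One is the alpha-oxoketene, in which C8 is double-bonded to C3, C3 is double-bonded to O10, and C8 also carries the acetyl carbon C6 with its oxygen O5. The other is acetaldehyde, with C2 double-bonded to O4. On the right-hand side stands one molecule with a six-membered ring. The ring runs O5, C2, O4, C3, C8, C6 and back to O5. In both members two bonds form: O5-C2 and C3-O4. Three double bonds of the left-hand side are gone as such: O5-C6 drops to a single bond, C8-C3 drops to a single bond, and C2-O4 drops to a single bond. C6-C8 rises to a double bond. The varied group sits directly on an atom whose bonds change: on the left it stands on C8 between C3 and C6, and on the right on C8 as a ring atom.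

A reaction energy is, for both members, the difference between the separate, relaxed molecules of the two sides, left-hand side subtracted from right-hand side; lower means further towards the negative; at 1.0 kcal/mol or less apart, two reaction energies are too close to call; gas phase and electronic energy are common to the four reaction energies; reactants and products keep the structures optimised at B3LYP-D3(BJ)/def2-SVP, at whichever level their energy is computed.

For the reaction energy at B3LYP-D3(BJ)/def2-SVP the calculation returns -34.2 kcal/mol for the ethyl member and -36.6 kcal/mol for the 2-furyl member; the difference comes to 2.4 kcal/mol, and the lower value belongs to the 2-furyl member.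

At ωB97M-V/def2-TZVP the ethyl member shows a reaction energy of -33.5 kcal/mol, the 2-furyl member one of -34.8 kcal/mol; the two differ by 1.3 kcal/mol, with the 2-furyl member the lower.

On paper, the 2-furyl member's reaction forwards and the ethyl member's backwards add up to an exchange, whose energy is the 2-furyl member's reaction energy less the ethyl member's.

Putting ωB97M-V/def2-TZVP in place of B3LYP-D3(BJ)/def2-SVP shifts the ethyl member's reaction energy by +0.7 kcal/mol and the 2-furyl member's by +1.8 kcal/mol; that takes the difference from -2.4 kcal/mol to -1.3 kcal/mol: a change of 1.1 kcal/mol.

For 824 pairs from 468 reactions of the class, a pair's difference changes by a median of 0.6 kcal/mol, against 1.3 kcal/mol for a reaction energy alone, both as sizes; in eight pairs out of ten the change is 1.4 kcal/mol or less; a lower member is named at B3LYP-D3(BJ)/def2-SVP in 551 pairs; at ωB97M-V/def2-TZVP that member stays lower in 472, gives way in 1, and the call is too close in 78; this pair was itself counted.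

For a pair of the class that was not counted, no correction is applied: the difference at B3LYP-D3(BJ)/def2-SVP is taken over at ωB97M-V/def2-TZVP, and eight times out of ten that misses by 1.4 kcal/mol or less; in 472 of the 551 ranked pairs the lower member stays the same; one reaction energy alone shifts by 1.3 kcal/mol in the median, at least double the 0.6 kcal/mol of a difference; what is measured is the change of level, not the error of either level.

The rule, applied to this pair, misses by 1.1 kcal/mol, within the 1.4 kcal/mol allowed; and the 2-furyl member keeps the lower reaction energy from B3LYP-D3(BJ)/def2-SVP to ωB97M-V/def2-TZVP.

How often such an estimate holds was counted on some computed cases of the class; for further cases it may hold less often.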